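`CC(=O)O[CH:10]=[CH2:4].Fc1c(F)c(F)c([C:5](=[O:7])[O:6][OH:9])c(F)c1F`

Which bonds have to be made and broken among C4, C10, O9, O6, O7 and H9 is read from the reaction as drawn: `CC(=O)O[CH:10]=[CH2:4].Fc1c(F)c(F)c([C:5](=[O:7])[O:6][OH:9])c(F)c1F>>CC(=O)O[C@@H:10]1[CH2:4][O:9]1.Fc1c(F)c(F)c([C:5]([OH:7])=[O:6])c(F)c1F`. The step drawn here, read from left to right, is an epoxidation of an alkene by a peracid (the Prilezhaev reaction). On the left stand two molecules. The alkene `[CH2:4]=[CH:10]OC(C)=O` is an acetate ester of an enol: in its C4-C10 double bond, C4 is a methylene end, while C10 carries one hydrogen and the ester oxygen. The peracid `[O:7]=[C:5]([O:6][OH:9])c1c(F)c(F)c(F)c(F)c1F` has a benzene ring with five fluorine atoms, and the sixth ring carbon holds C5. C5 is double-bonded to O7 and single-bonded to O6, O6 is joined to O9, and O9 carries H9. On the right stand the epoxide `CC(=O)O[C@@H:10]1[CH2:4][O:9]1` and the carboxylic acid `[O:6]=[C:5]([OH:7])c1c(F)c(F)c(F)c(F)c1F`. C4-O9 and C10-O9 are new bonds, and they close a three-membered ring of C4, C10 and O9. C4-C10 drops to a single bond. O9-O6 breaks, and O9 passes from O6 to the two alkene carbons. O9-H9 breaks as well, and H9-O7 forms: H9 passes from O9 to O7. In the acid, O6-C5 rises to a double bond and C5-O7 drops to a single bond, which leaves O7 as the hydroxyl oxygen and O6 as the carbonyl oxygen. C10 in the epoxide holds O9, C4, one hydrogen and the acetate oxygen, and it is drawn as a stereocentre with one configuration; C4 holds O9, C10 and two hydrogens. Reaction energies are differences between the separate, relaxed molecules of the two sides; the geometries come from B3LYP-D3(BJ)/def2-SVP and stay the same at both levels; all energies are electronic energies in the gas phase. At B3LYP-D3(BJ)/def2-SVP this step's reaction energy is -49.3 kcal/mol; at B3LYP-D3(BJ)/def2-TZVP it is -47.0 kcal/mol; the shift is +2.3 kcal/mol. Within the class, over 503 counted steps, the shift has its median at +2.8 kcal/mol; +2.3 kcal/mol to +3.4 kcal/mol holds eight of ten; among those counted, this step lies at the lower end of that span. As to a further step of the class, its reaction energy at B3LYP-D3(BJ)/def2-SVP plus 2.8 kcal/mol stands for the one at B3LYP-D3(BJ)/def2-TZVP, give or take 0.6 kcal/mol, that span's farthest reach from its median; what the margin covers is the shift's spread among the counted steps, not the error of either level. This step by the rule: -49.3 kcal/mol plus 2.8 kcal/mol comes to -46.5 kcal/mol, where B3LYP-D3(BJ)/def2-TZVP gives -47.0 kcal/mol, a gap of 0.5 kcal/mol, inside the margin.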